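The forecaster could see the structures of one reaction step, the bonds that change in it, the level and the medium, and it could see no number of the calculation. The step as drawn is `C[N:7](C)/[N:5]=[C:1](/N)[C:4](=O)O>>C[N:7](C)[C:4](=O)O.N[C:1]#[N:5]`. On the left, N7 carries two methyl groups and is joined to N5, N5 is doubly bonded to C1, and C1 carries an amino group and the carboxyl carbon C4. Across the arrow, N7-C4 forms, while C4-C1 and N7-N5 break; C1-N5 is drawn double on the left and triple on the right.

The forecaster pictured the lone pair of N7 attacking the carboxyl carbon C4 in a four-center fragmentation. It reasoned that electrons lying in the molecular plane would soften the penalty of so small a ring. The forecaster judged that the bonds to be broken would still cost energy. The forecaster reasoned that the amino group on C1 would offset the cost of breaking N7-N5, a bond it thought intrinsically weak. The forecaster judged the barrier from that balance of costs and gains. The forecaster thought the carboxyl group would make C4 electrophilic and N7 a reasonable nucleophile, so N7-C4 should be well advanced at the transition state. The forecaster expected N7-N5 to be stretched beyond its normal single-bond length at that point. The forecaster reasoned that a strong triple bond and an amide-type bond would make the step exothermic, so the transition state should be central.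

Now the calculation. The level is M06-2X/def2-TZVP//B3LYP-D3(BJ)/def2-SVP in the gas phase and the energies are given in electronic energy, unless something else is named; a barrier is counted from the minimum at the reactant end of the path. For the climb from the reactant, the computed result is a 59.9 kcal/mol barrier in electronic energy above the minimum at the reactant end of the path at M06-2X/def2-TZVP//B3LYP-D3(BJ)/def2-SVP in the gas phase. The blind forecast of 38.0 kcal/mol for the barrier in electronic energy above the minimum at the reactant end of the path at M06-2X/def2-TZVP//B3LYP-D3(BJ)/def2-SVP in the gas phase came out 21.9 kcal/mol too low. The overall balance of the step is a -32.0 kcal/mol reaction energy in electronic energy between the minima at the two ends of the path at M06-2X/def2-TZVP//B3LYP-D3(BJ)/def2-SVP in the gas phase.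

The geometry comes next. At the transition state the reacting atoms form a ring of four atoms. The forming bond is N7-C4, with N7-C4 at 1.35 Å at the product end of the path and N7-C4 at 1.54 Å at the transition state. The forecast of 1.95 Å for N7-C4 came out 0.41 Å too long. The bond between the two nitrogens runs from N7-N5 at 1.44 Å at the reactant end of the path to N7-N5 at 2.11 Å at the transition state. The forecast of 1.80 Å for N7-N5 came out 0.31 Å too short. The remaining bond to break runs from C4-C1 at 1.52 Å at the reactant end of the path to C4-C1 at 1.75 Å at the transition state.

Lengths leave open how far each bond has come, and bond orders address that question. By bond order is meant the Wiberg bond order in the IAO basis, by charge the IAO charge, at B3LYP-D3(BJ)/def2-SVP. The optimised saddle point carries a bond order of 0.81 for N7-C4 at the transition state, a bond order of 0.55 for C4-C1 and a bond order of 0.40 for N7-N5. The carbon-nitrogen link stands at a bond order of 1.97 for C1-N5. N7-C4 has made 65% of its change in bond order, and N7-N5 has made 59% of its change in bond order. C4-C1 has made 39% of its change in bond order. At the transition state, N7-C4 is further along than C4-C1, and at the transition state, C4-C1 is less advanced than N7-N5. The three forming and breaking bonds have made 54% of their change in bond order on average at the transition state, with a synchronicity of 0.86 at the transition state. Along the path the bonds change in one stage. The blind forecast that the transition state would be central holds: the saddle point is central.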